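In the nitrone `CC/[CH:5]=[N+:1](/C)[O-:2]`, C5 carries an ethyl group and one hydrogen, N1 carries a methyl group and the formal positive charge, and O2 carries the formal negative charge. In the alkene `CO/[CH:3]=[CH:9]/C`, C3 carries a methoxy group and C9 a methyl group. The two molecules are drawn as reacting in `CC/[CH:5]=[N+:1](/C)[O-:2].CO/[CH:3]=[CH:9]/C>>CC[C@H:5]1[N:1](C)[O:2][C@H:9](C)[C@H:3]1OC`. C5-C3 and O2-C9 are the new bonds, while C5-N1 and C3-C9 each drop to a single bond. The product `CC[C@@H:5]1[C@H:3](OC)[C@@H:9](C)[O:2][N:1]1C` contains a five-membered ring of C5, N1, O2, C9 and C3.

The step drawn here, read from left to right, is a 1,3-dipolar cycloaddition of a nitrone to an alkene.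

The forecaster reasoned that the methoxy group on C3 makes C9 the electron-rich end of the alkene and C5 the more electrophilic end of the dipole. The forecaster judged the pairing of C5 with C3 to be the less natural orientation, and it expected this mismatch to raise the barrier. The substituents on both alkene carbons and the ethyl group on C5 should add further to that barrier. The forecaster reasoned that exchanging two pi bonds for two new sigma bonds should make the step clearly downhill. The lost conjugation of the nitrone should reduce that gain somewhat.

For the height of the step, unless something else is named, an energy here is an electronic energy at ωB97M-V/def2-TZVP on geometries from B3LYP-D3(BJ)/def2-SVP in the gas phase and a barrier is counted from the separated molecules. The path computed for this step runs through the endo saddle point, though the exo one is lower in energy. Endo and exo go by the alkene's methyl group here, and not by its ether group. The climb to the transition state comes to a 24.5 kcal/mol barrier above the separated molecules, in electronic energy at ωB97M-V/def2-TZVP//B3LYP-D3(BJ)/def2-SVP in the gas phase. The blind forecast of 19.0 kcal/mol for the barrier in electronic energy above the separated molecules at ωB97M-V/def2-TZVP//B3LYP-D3(BJ)/def2-SVP in the gas phase lies 5.5 kcal/mol under the calculated value.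

Zero-point energy enters next, with a 25.6 kcal/mol barrier above the separated molecules, in electronic energy with zero-point energy at ωB97M-V/def2-TZVP//B3LYP-D3(BJ)/def2-SVP in the gas phase. Enthalpy follows, with a 24.9 kcal/mol barrier above the separated molecules, in enthalpy at ωB97M-V/def2-TZVP//B3LYP-D3(BJ)/def2-SVP in the gas phase. Passing to free energy gives a 38.8 kcal/mol barrier above the separated molecules, in free energy (harmonic, 1 atm) at ωB97M-V/def2-TZVP//B3LYP-D3(BJ)/def2-SVP in the gas phase. The treatment of the low modes brings a 39.3 kcal/mol barrier above the separated molecules, in free energy (low modes after Grimme, 1 atm) at ωB97M-V/def2-TZVP//B3LYP-D3(BJ)/def2-SVP in the gas phase.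

The standard state of a free energy for dissolved molecules is a concentration of unit molarity for each species. On that standard state the calculation has a 36.9 kcal/mol barrier above the separated molecules, in free energy (harmonic, 1 M) at ωB97M-V/def2-TZVP//B3LYP-D3(BJ)/def2-SVP in the gas phase. The low-mode variant on that standard state is a 37.4 kcal/mol barrier above the separated molecules, in free energy (low modes after Grimme, 1 M) at ωB97M-V/def2-TZVP//B3LYP-D3(BJ)/def2-SVP in the gas phase.

The count can also start at the minimum where the two molecules lie in contact. From that zero the calculation has a 29.2 kcal/mol barrier above the complex of the two partners, in electronic energy at ωB97M-V/def2-TZVP//B3LYP-D3(BJ)/def2-SVP in the gas phase. The harmonic free energy from the same zero is a 32.9 kcal/mol barrier above the complex of the two partners, in free energy (harmonic, 1 atm) at ωB97M-V/def2-TZVP//B3LYP-D3(BJ)/def2-SVP in the gas phase.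

The path ends with a -19.2 kcal/mol reaction energy between the minima at the two ends of the path, in electronic energy at ωB97M-V/def2-TZVP//B3LYP-D3(BJ)/def2-SVP in the gas phase. The geometry method returns a -13.4 kcal/mol reaction energy between the minima at the two ends of the path, in electronic energy at B3LYP-D3(BJ)/def2-SVP in the gas phase. The two sides show a -30.4 kcal/mol reaction energy between the separate, relaxed molecules of the two sides, in electronic energy at ωB97M-V/def2-TZVP//B3LYP-D3(BJ)/def2-SVP in the gas phase. The blind forecast of -29.0 kcal/mol for the reaction energy in electronic energy between the separate, relaxed molecules of the two sides at ωB97M-V/def2-TZVP//B3LYP-D3(BJ)/def2-SVP in the gas phase lies 1.4 kcal/mol over the calculated value and counts as a hit.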